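How high is the barrier of the step `FC(F)(F)/[CH:7]=[CH:4]/[CH:2]=[CH:9]/CCC/[CH:6]=[CH:5]/F>>FC(F)(F)[C@@H:7]1[C@@H:5](F)[C@@H:6]2CCC[C@@H:9]2[CH:2]=[CH:4]1`, and what can the word barrier stand for here?

The trifluoromethyl group sits on C7, at one end of the diene that runs through C7, C4, C2 and C9. A fluorine sits on C5, which is double-bonded to C6, and a three-carbon tether joins C6 to C9. Bonds C9-C6 and C7-C5 form, C2-C4 rises to a double bond, and C4-C7, C9-C2 and C6-C5 each drop to a single bond. The step drawn here, read from left to right, is an intramolecular Diels-Alder reaction. The product holds a six-membered ring fused to a five-membered ring, and the ring fusion at the transition state is cis.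

The forecaster reasoned that the trifluoromethyl group would withdraw electron density from the diene. It expected the fluorine to leave the other double bond neither strongly rich nor strongly poor in electrons. From the structures one would then expect no strong polar matching of the partners, and the forecaster expected a concerted, roughly synchronous path. It reasoned that the trifluoromethyl group at a forming bond and the closing of the tether should add to the barrier. The forecaster reasoned that turning two pi bonds into two sigma bonds would carry the step downhill. It expected the fluorine and the trifluoromethyl group to gain from moving onto saturated carbons. It expected the new five-membered ring and eclipsing at the cis junction to cost some of that gain.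

One convention serves for what comes next: the level is ωB97M-V/def2-TZVP//B3LYP-D3(BJ)/def2-SVP in the gas phase, the energies are given in electronic energy and a barrier is counted from the reactant at its lowest located minimum, unless something else is named. The calculation places the saddle point at a 31.0 kcal/mol barrier in electronic energy above the reactant at its lowest located minimum at ωB97M-V/def2-TZVP//B3LYP-D3(BJ)/def2-SVP in the gas phase. The blind forecast of 27.0 kcal/mol for the barrier in electronic energy above the reactant at its lowest located minimum at ωB97M-V/def2-TZVP//B3LYP-D3(BJ)/def2-SVP in the gas phase proved 4.0 kcal/mol too low.

The first entry on the ladder of energies is a 31.5 kcal/mol barrier in electronic energy with zero-point energy above the reactant at its lowest located minimum at ωB97M-V/def2-TZVP//B3LYP-D3(BJ)/def2-SVP in the gas phase. Then comes a 30.2 kcal/mol barrier in enthalpy above the reactant at its lowest located minimum at ωB97M-V/def2-TZVP//B3LYP-D3(BJ)/def2-SVP in the gas phase. The next rung is a 34.6 kcal/mol barrier in free energy (harmonic, 1 atm) above the reactant at its lowest located minimum at ωB97M-V/def2-TZVP//B3LYP-D3(BJ)/def2-SVP in the gas phase. One rung on stands a 33.7 kcal/mol barrier in free energy (low modes after Grimme, 1 atm) above the reactant at its lowest located minimum at ωB97M-V/def2-TZVP//B3LYP-D3(BJ)/def2-SVP in the gas phase.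

For a dissolved substance, the standard state is the fixed concentration at which its free energy is quoted. With that reference the harmonic treatment has a 34.6 kcal/mol barrier in free energy (harmonic, 1 M) above the reactant at its lowest located minimum at ωB97M-V/def2-TZVP//B3LYP-D3(BJ)/def2-SVP in the gas phase. Its companion is a 33.7 kcal/mol barrier in free energy (low modes after Grimme, 1 M) above the reactant at its lowest located minimum at ωB97M-V/def2-TZVP//B3LYP-D3(BJ)/def2-SVP in the gas phase.

The count also has a second starting point, and from there the calculation shows a 28.1 kcal/mol barrier in electronic energy above the minimum at the reactant end of the path at ωB97M-V/def2-TZVP//B3LYP-D3(BJ)/def2-SVP in the gas phase.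

Where does the step lead? The step has a reaction energy that comes to -40.1 kcal/mol in electronic energy between the reactant and the product, each at its lowest located minimum at ωB97M-V/def2-TZVP//B3LYP-D3(BJ)/def2-SVP in the gas phase. The blind forecast of -38.0 kcal/mol for the reaction energy in electronic energy between the reactant and the product, each at its lowest located minimum at ωB97M-V/def2-TZVP//B3LYP-D3(BJ)/def2-SVP in the gas phase proved 2.1 kcal/mol too high. The path shows a reaction energy that comes to -43.0 kcal/mol in electronic energy between the minima at the two ends of the path at ωB97M-V/def2-TZVP//B3LYP-D3(BJ)/def2-SVP in the gas phase. The calculation also yields a reaction energy that comes to -38.9 kcal/mol in electronic energy between the minima at the two ends of the path at B3LYP-D3(BJ)/def2-SVP in the gas phase.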